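Before you read anything else, look at what the forecaster looked at: `C=[CH:9]C.C=C(C)[C:4]1(C)[NH:1][CH2:7]1>>C=[C:9](C)[CH3:7].[H]/[N:1]=[C:4](\C)C(=C)C`. The forecaster thought that the ring carbon C7 would leave its ring as a one-carbon unit and would slip into the C9-H9 bond, all in one transition state.

Partner A is `C=[CH:9]C`, which bears H9 and C9, and partner B is `C=C(C)[C:4]1(C)[CH2:7][NH:1]1`, which bears N1, C4 and C7. Partner B carries a three-membered ring. Its atoms are N1, C4 and C7, and C4 also bears a methyl group and an isopropenyl group. In partner A, C9 carries H9, a methyl group and a double bond to a terminal methylene. Now read the changes off the drawing: C4-C7, N1-C7 and C9-H9 break, C7-C9 and C7-H9 form, and C4-N1 rises to a double bond. C7 ends up as a methyl group on C9.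

What should all that cost? The forecaster reasoned that several bonds changing at once would get no orbital-symmetry relief. The forecaster argued that the new carbon-nitrogen double bond would repay the two broken ring bonds only in part. It expected the substituted C4 and the nitrogen to stabilize the developing imine, and it thought this would keep the barrier from climbing further. From all this the forecaster guessed a figure for the climb.

And the shape of the saddle point? The forecaster reasoned that the leaving methylene would have to look almost like a free carbene before bonding well to C9 and H9, so the transition state should lie late. The forecaster expected both ring bonds to C7 to be stretched beyond ordinary bonding distances, with the new bonds still only partly formed. It expected C4-C7 to be the longer of the two, since the nitrogen lone pair could still donate into the departing carbon.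

Now to the calculation. How high is the climb? The level is B3LYP-D3(BJ)/def2-SVP in the gas phase and the energies are given in electronic energy, unless something else is named; a barrier is counted from the complex of the two partners. Begin with the price of reshaping each molecule: the electronic distortion energy of partner A at B3LYP-D3(BJ)/def2-SVP in the gas phase, 3.1 kcal/mol, is smaller than that of partner B, 82.7 kcal/mol. Against that stands an electronic interaction energy of -9.0 kcal/mol between the two distorted partners at the transition state at B3LYP-D3(BJ)/def2-SVP in the gas phase. The calculation arrives at a 76.8 kcal/mol barrier in electronic energy above the separated molecules at B3LYP-D3(BJ)/def2-SVP in the gas phase. Next comes an 81.0 kcal/mol barrier in electronic energy above the complex of the two partners at B3LYP-D3(BJ)/def2-SVP in the gas phase, and the blind forecast of 75.0 kcal/mol for the barrier in electronic energy above the complex of the two partners at B3LYP-D3(BJ)/def2-SVP in the gas phase lies 6.0 kcal/mol under the calculated value. Keep basis-set superposition in mind: with a double-zeta basis, partners that sit close use each other's basis functions, so the complex and the saddle point both come out a few kcal/mol too low relative to the separated molecules. The whole step comes with a -24.5 kcal/mol reaction energy in electronic energy between the minima at the two ends of the path at B3LYP-D3(BJ)/def2-SVP in the gas phase.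

What do you find at the saddle point itself? It has a single imaginary frequency of 408i cm-1. Take the ring bonds. The path carries you from C4-C7 measuring 1.50 Å at the reactant end of the path to C4-C7 measuring 2.42 Å at the transition state. The forecast of 2.25 Å for C4-C7 is 0.17 Å shorter than the calculated value. The other ring bond goes from N1-C7 measuring 1.46 Å at the reactant end of the path to N1-C7 measuring 2.50 Å at the transition state. For this bond, the forecast of 2.15 Å for N1-C7 is 0.35 Å shorter than the calculated value. The guess that C4-C7 would be the longer of the two does not hold: N1-C7 is the longer at the transition state. The optimised structure also has C7-H9 measuring 1.46 Å, C7-C9 measuring 2.37 Å and C9-H9 measuring 1.18 Å.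

How far has each bond come? By bond order is meant the Wiberg bond order in the IAO basis, by charge the IAO charge. Look at the ring again: the bond order of C4-C7 at the transition state, 0.14, and that of N1-C7, 0.15, are about the same. C4-C7 has covered 85% of the way to its product bond order at the transition state, and N1-C7 has covered 85% of the way to its product bond order. Turn to the bonds around the incoming carbon and hydrogen, where the bond order of C7-H9 at the transition state, 0.30, and that of C7-C9, 0.30, are about the same. C7-H9 has covered 32% of the way to its product bond order at the transition state, and C7-C9 has covered 29% of the way to its product bond order. And the bond that partner A gives up? C9-H9 has covered 32% of the way to its product bond order. On average the several forming and breaking bonds stand at 53% of their change in bond order, with a synchronicity of 0.69 at the transition state. The blind forecast that the transition state would be late does not hold: the saddle point is central.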